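Notes to self: one saddle point, several numbers called its barrier. The step as drawn: `CC/[CH:4]=[CH:9]/[CH:3]=[CH2:6].CN(C)C(=O)[C:7]#[CH:2]>>CC[C@@H:4]1[CH:9]=[CH:3][CH2:6][CH:2]=[C:7]1C(=O)N(C)C`. Groups on the left-hand side: C4, C9, C3 and C6 make up the two drawn double bonds of the chain, with the ethyl group on C4 and a bare methylene end at C6. In the other molecule, C7 carries the dimethylamide group through its carbonyl carbon, and C2 carries a hydrogen. C6-C2 and C4-C7 are the two new bonds, so the carbon with the ethyl group is joined to the carbon with the dimethylamide group. The product holds a ring of six carbons: C4, C9, C3, C6, C2 and C7. In that ring, C3-C9 rises to a double bond, C6-C3 and C9-C4 drop to single bonds, and C2-C7, triple on the left, is drawn double.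

As drawn, from left to right, this step is a Diels-Alder reaction with an alkyne as the dienophile. Turning an acyl group about its bond to the alkyne carbon can give more than one saddle point, and only one of them is given here, so its barrier is not shown to be the lowest; a check of eight reactions of amide, aldehyde, trifluoromethyl ketone and diester alkynes (b3lyp-d3bj with def2-svp, up to five starts each) found two to four, the two lowest about the same in height on six, close on two.

What is open? Which number goes with this saddle point? How far does that number move from one method to another on fixed structures? What does a continuum medium do to it? Where does the step lead?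

Convention for these notes: unless something else is named, an energy here is an electronic energy at ωB97M-V/def2-TZVP on geometries from B3LYP-D3(BJ)/def2-SVP in the gas phase and a barrier is counted from the separated molecules. For this saddle point the calculation gives a 17.1 kcal/mol barrier at ωB97M-V/def2-TZVP//B3LYP-D3(BJ)/def2-SVP in the gas phase, in electronic energy, above the separated molecules.

Now the method, with the structures held fixed. Level after level on the same structures (the saddle point and the minima on both sides, from B3LYP-D3(BJ)/def2-SVP), the barrier in electronic energy above the separated molecules in the gas phase reads 10.5 kcal/mol at B3LYP-D3(BJ)/def2-SVP, 9.3 kcal/mol at B3LYP-D3(BJ)/6-31G(d), 13.4 kcal/mol at M06-2X/6-31G(d), 9.1 kcal/mol at PBE0-D3(BJ)/def2-SVP and 17.1 kcal/mol at ωB97M-V/def2-TZVP. Next, each shift against the level that made the geometry. Keeping the functional and switching the basis set, from B3LYP-D3(BJ)/def2-SVP to B3LYP-D3(BJ)/6-31G(d)//B3LYP-D3(BJ)/def2-SVP the barrier, counted from the separated molecules, falls by 1.2 kcal/mol; both barriers are in electronic energy in the gas phase. Switching functional and basis set together, from B3LYP-D3(BJ)/def2-SVP to M06-2X/6-31G(d)//B3LYP-D3(BJ)/def2-SVP the barrier, counted from the separated molecules, rises by 2.9 kcal/mol; both barriers are in electronic energy in the gas phase. Switching the functional alone, from B3LYP-D3(BJ)/def2-SVP to PBE0-D3(BJ)/def2-SVP//B3LYP-D3(BJ)/def2-SVP the barrier, counted from the separated molecules, falls by 1.4 kcal/mol; both barriers are in electronic energy in the gas phase.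

Last among the barriers comes the medium. With the first continuum treatment of the polar nitrile solvent, the barrier, counted from the separated molecules, rises by 1.3 kcal/mol on the way from the gas phase into a conductor-like polarizable continuum model of acetonitrile, at B3LYP-D3(BJ)/def2-SVP, in electronic energy. With the second treatment of that solvent, the barrier, counted from the separated molecules, rises by 1.3 kcal/mol on the way from the gas phase into the SMD (solvation model based on density) continuum model of acetonitrile, at B3LYP-D3(BJ)/def2-SVP, in electronic energy. Changing the solvent, the barrier, counted from the separated molecules, moves by 0.8 kcal/mol on the way from the gas phase into a conductor-like polarizable continuum model of toluene, at B3LYP-D3(BJ)/def2-SVP, in electronic energy: the two values count as about the same.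

And the end of the path? The calculation gives a reaction energy of -59.8 kcal/mol at ωB97M-V/def2-TZVP//B3LYP-D3(BJ)/def2-SVP in the gas phase, in electronic energy, between the minima at the two ends of the path. The path shows a reaction energy of -59.8 kcal/mol at B3LYP-D3(BJ)/def2-SVP in the gas phase, in electronic energy, between the minima at the two ends of the path.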